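Take the drawing in front of you: `C1C[C@H](C(C)C)CC[C@@H]1n1c(=O)[nH]c2[n:2]cc(N)cc2c1=O.[CH2:8]([Br:4])c1ccc(F)cc1>>O=c1n(c(c2cc(N)c[n+:2]([CH2:8]c3ccc(cc3)F)c2[nH]1)=O)[C@H]1CC[C@@H](C(C)C)CC1.[Br-:4]`. What sits on the reacting atoms? N2 is the ring nitrogen of the pyridine ring. On one side of it stands a ring carbon with one hydrogen, next to the carbon that bears the amino group; on the other side stands a fusion carbon shared with the ring that holds the two carbonyl groups. C8 is a methylene carbon bearing Br4 and a phenyl ring with fluorine para to it. What changes between the two sides? N2-C8 forms and C8-Br4 breaks, and in the product N2 carries a positive formal charge beside a separate bromide ion. The step is a displacement of halide from an alkyl halide by a pyridine-type ring nitrogen.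

How high is the barrier of this step? And which number do you mean when you say "the barrier"? Here is our convention: numbers mean gas-phase electronic energy, counted from the isolated molecules, unless noted. Energies and coordinates come from a neural network potential named OrbMol v2.

Bare electronic energy comes first: this step has a 30.2 kcal/mol barrier in electronic energy above the separate molecules. Now turn to free energy, and to its low modes. Treating low modes after Grimme means that each vibration's entropy lies between that of a harmonic oscillator and that of a free rotor, the softer the vibration the closer to the rotor, while zero-point energy and enthalpy stay harmonic. With that treatment this step has a 44.8 kcal/mol barrier in free energy (low modes after Grimme, at 298 K and 1 atm) above the isolated molecules. What is the shift between the two kinds? Free energy instead of electronic energy lifts the barrier counted from the separate molecules by 14.6 kcal/mol. The path began from a single starting conformer.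

From where is the barrier counted? Two partners offer two zeros. Count from the other zero and this step has a 39.0 kcal/mol barrier in electronic energy above the partners' complex. How far apart do the two zeros lie? Counting from the complex of both partners instead of the separate molecules adds 8.8 kcal/mol to the electronic barrier. And in free energy? There the other zero gives a 39.3 kcal/mol barrier in free energy above the complex of both partners. The potential imitates ωB97M-V with def2-TZVPD.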